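In the reaction `CN1[CH2:6][C:5](c2cc(F)cc(F)c2)=[C:7](C)[CH2:9]1>>Cn1[cH:6][c:5](-c2cc(F)cc(F)c2)[c:7](C)[cH:9]1.[H][H]`, the reacting carbons C6 and C9 are the two methylene carbons of the ring, and each is bonded to the ring nitrogen, which carries a methyl group. The step drawn here, read from left to right, is a loss of dihydrogen from a five-membered ring (a 1,4-elimination across the ring). The left side holds one molecule, `C[C:7]1=[C:5](c2cc(F)cc(F)c2)[CH2:6]N(C)[CH2:9]1`, a dihydropyrrole whose one ring double bond joins C5 and C7. C5, the ring neighbour of C6, carries a phenyl ring with a fluorine atom at each meta position; C7, the ring neighbour of C9, carries a methyl group. The two methylene carbons are inequivalent as drawn, and the labels keep them apart. H6 is one of the two hydrogens on C6, and H9 is one of the two hydrogens on C9. The right side holds two molecules: the pyrrole `C[c:7]1[cH:9]n(C)[cH:6][c:5]1-c1cc(F)cc(F)c1` and dihydrogen `[H][H]`, whose two atoms come one from each methylene carbon. H6-H9 is the new bond between them. H6-C6 breaks and C9-H9 breaks, and C6 and C9 each go from two hydrogens to one. In the alternating-bond drawing of the pyrrole, C6-C5 rises to a double bond, C7-C9 rises to a double bond, and C5-C7 drops to a single bond. Each reaction energy is the difference between the separate, relaxed molecules of the two sides: what the product side has, less what the reactant side has; throughout this class one molecule becomes two; the geometries, the harmonic frequencies and the energies all come from one level, B3LYP-D3(BJ)/def2-SVP in the gas phase; free energies are for ideal gases at 298.15 K, each species at 1 atm. This step's reaction energy is 5.6 kcal/mol in electronic energy and -9.1 kcal/mol in free energy: a correction of -14.7 kcal/mol. -8.9 kcal/mol is the entropy term by itself: splitting one molecule into two trades vibration for translation and rotation; beside the entropy term stands -5.8 kcal/mol of zero-point energy and thermal enthalpy. For the 8,144 computed steps of whatever class in which one molecule becomes two, the largest with 24 non-hydrogen atoms, the corrections centre on a median of -15.1 kcal/mol, with four in five between -17.1 kcal/mol and -13.3 kcal/mol; a step of an unknown class can go by this: take 15.1 kcal/mol off its electronic reaction energy, give or take 2.0 kcal/mol. That margin comes from the steps counted, most of which lose a small molecule, and does not hold for every class: many steps that split a molecule take off about 18 kcal/mol. The 210 steps counted for this class have their median correction at -14.7 kcal/mol, and four in five of the corrections lie between -15.8 kcal/mol and -14.0 kcal/mol; this step's own correction lies inside that range. The class's rule gives a further step's reaction energy in free energy as its electronic reaction energy less 14.7 kcal/mol, give or take 1.1 kcal/mol, that range's farthest reach from its median; it is the correction's spread that the margin measures: how accurate the reaction energy is at this level is another matter. Worked on this step, the rule by the count of molecules gives -9.5 kcal/mol; computed: -9.1 kcal/mol; 0.4 kcal/mol apart, inside the count's margin of 2.0 kcal/mol. The class's rule on this step: 5.6 kcal/mol less 14.7 kcal/mol gives -9.1 kcal/mol, which is the computed value to the tenth; on this step the class's rule is the closer of the two.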